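`Fc1ccc([C:2]#[N+:4][O-:1])cc1.C/[CH:6]=[CH:8]/C`

Two bonds have to be made here, C2-C6 and O1-C8, and no bond is cut outright. The partners are the nitrile oxide `Fc1ccc([C:2]#[N+:4][O-:1])cc1` and the alkene `C/[CH:6]=[CH:8]/C`. In the nitrile oxide, C2 carries the fluorophenyl ring and is triply bonded to N4, which bears the formal positive charge; O1 sits on N4 with the formal negative charge. In the alkene, C6 and C8 are the two carbons of the double bond, each with one methyl group and one hydrogen, and the methyl groups are trans to each other.

The product is `C[C@@H:6]1[C:2](c2ccc(F)cc2)=[N:4][O:1][C@H:8]1C`. Its ring holds O1, N4, C2, C6 and C8, five atoms as drawn. C2-N4 drops to a double bond. C6-C8 drops to a single bond. The formal charges on N4 and O1 are gone, and C6 and C8 have each become a stereocentre that keeps its methyl group.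

The whole change reads `Fc1ccc([C:2]#[N+:4][O-:1])cc1.C/[CH:6]=[CH:8]/C>>C[C@@H:6]1[C:2](c2ccc(F)cc2)=[N:4][O:1][C@H:8]1C`. In the calculation, the reacting atoms form a ring of five atoms at the transition state.

That leaves the questions a drawing does not settle. How high is the climb? Where along the path does the top lie? How long are the two new bonds on the way up, and how long on the way down? Do the bonds change in one go or with a pause in between?

Two conventions are needed for what comes next. On bonding, by bond order is meant the Wiberg bond order in the IAO basis. On energies, what follows is electronic energy at B3LYP-D3(BJ)/def2-SVP in the gas phase wherever nothing else is named, with each barrier counted from the complex of the two partners.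

Now walk the path from the reactant end, and keep an eye on the two gaps that must close, the one between C2 and C6 and the one between O1 and C8. On the way toward the top, 25% into the stretch of the path in which the bonds change, the electronic energy at B3LYP-D3(BJ)/def2-SVP in the gas phase stands at 15.6 kcal/mol above the complex of the two partners; C2-C6 is 2.31 Å long (bond order 0.21), O1-C8 is 2.42 Å long (0.15).

Where is the summit itself? The computed path shows that the transition state comes at 31% of the stretch of the path in which the bonds change. As to its character, judged by how far the bond changes have come, the transition state is early.

Past the summit the thing to watch is again the pair of distances, now with the ring taking its final form, and the energy relative to the starting complex. On the product side, 77% into the stretch of the path in which the bonds change, the electronic energy at B3LYP-D3(BJ)/def2-SVP in the gas phase stands at 10.6 kcal/mol below the complex of the two partners; C2-C6 is 1.69 Å long (bond order 0.87), O1-C8 is 1.91 Å long (0.66).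

Is there any halt between the two bond formations? The calculation finds that along the path the bonds change in one stage. For each new bond the midpoint of its change can be located on the same scale: C2-C6 is half changed at 44% of the stretch of the path in which the bonds change, and O1-C8 is half changed at 55% of that stretch.

What remains is the number a chemist asks for when planning the cycloaddition, the height of the climb. The path's own summit corresponds to a barrier of 16.0 kcal/mol in electronic energy above the complex of the two partners at B3LYP-D3(BJ)/def2-SVP in the gas phase. A single-point energy on the same geometries yields a barrier of 19.2 kcal/mol in electronic energy above the complex of the two partners at ωB97M-V/def2-TZVP//B3LYP-D3(BJ)/def2-SVP in the gas phase.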